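In `COc1ccc([C:6](=[O:5])[SiH3:4])cc1>>COc1ccc([C:6][O:5][SiH3:4])cc1`, Si4-O5 forms and Si4-C6 breaks. As drawn, from left to right, this step is a 1,2-shift of silicon from carbon to oxygen in an acylsilane. The reactant is an acylsilane built on a benzene ring, with a methoxy group para to the ring carbon that bears C6. C6 is its carbonyl carbon: it holds O5 through a double bond and Si4 through a single bond, and the ring is its third substituent. Si4 is the silicon of a silyl group, with three hydrogens as its other partners. O5 is terminal on this side, with no bond to silicon. The product, an isomer of the reactant, is an aryl siloxycarbene, and its carbene carbon is C6. C6-O5 drops to a single bond. O5 now links C6 to Si4, and the chain of connections runs from the ring through C6 and O5 to Si4. On this side C6 has two bonds only and carries no hydrogen, which makes it a divalent carbon. Each side is a single neutral molecule, with no formal charge on any atom. In this class one molecule becomes another; both reaction energies are differences between the reactant and the product, each at its lowest located minimum, product side less reactant side; the level is B3LYP-D3(BJ)/def2-SVP in the gas phase, for geometries and harmonic frequencies too. The correction of this step is -0.1 kcal/mol: its reaction energy is 32.1 kcal/mol in electronic energy and 32.0 kcal/mol with zero-point energy. Every vibration keeps some energy even at absolute zero, its zero-point energy; as many molecules leave as entered, and what changes is how stiff the vibrations are. Leaving the class aside and counting all 14,077 computed steps in which one molecule becomes another, none larger than 26 non-hydrogen atoms, the corrections centre on a median of 0.0 kcal/mol, with four in five between -0.9 kcal/mol and +1.8 kcal/mol; for a step whose class is not counted, that gives: the electronic reaction energy as it stands, margin 1.8 kcal/mol. The 105 steps counted for this class have their median correction at -0.7 kcal/mol, and four in five of the corrections lie between -0.9 kcal/mol and -0.3 kcal/mol; the step told here stands over that range. The reaction energy with zero-point energy of a further step of this class is estimated by its electronic reaction energy less 0.7 kcal/mol, the margin being 0.4 kcal/mol, as far as that range reaches from the median; such a margin covers the correction alone and says nothing of how accurate either reaction energy is. Here the rule by the count of molecules leaves 32.1 kcal/mol as it stands, and the calculation gives 32.0 kcal/mol: a gap of 0.1 kcal/mol, inside that rule's margin of 1.8 kcal/mol. The class's rule on this step: 32.1 kcal/mol less 0.7 kcal/mol gives 31.4 kcal/mol, 0.6 kcal/mol from the computed 32.0 kcal/mol, outside the class's margin of 0.4 kcal/mol; here the coarser rule comes nearer.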